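Here is the drawing I am working from: `c1(Cl)c(ccc(c1)Cl)-n1[c:2]([CH2:9]CCO)nnc1SC.[O:7][N:8]1C(c2ccccc2C1=O)=O>>S(c1n([c:2]([CH:9]CCO)nn1)-c1ccc(cc1Cl)Cl)C.[OH:7][N:8]1C(=O)c2ccccc2C1=O`

The substrate is built on a five-membered ring with three nitrogen atoms. One ring carbon carries a methylthio group, and one ring nitrogen carries a dichlorophenyl group. C2 is the other ring carbon, bonded to that aryl-bearing nitrogen. On C2 hangs a chain of three methylene carbons with a hydroxyl group at its far tip. The drawing takes its hydrogen from C9, the chain carbon bonded directly to the ring, and H9 is one of the two hydrogens on C9.

The other partner is the phthalimide oxyl. Its O7 is bonded to N8, and N8 sits between the two carbonyl groups of the five-membered imide ring, which is fused to a benzene ring.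

As for the drawn changes, H9-O7 forms and C9-H9 breaks. One product has an unpaired electron on C9, next to the ring. In the other product, O7 bears the former H9 as a hydroxyl group on N8.

This is a hydrogen atom transfer to the phthalimide N-oxyl radical.

So what does the transition state look like? How long are the bond being made and the bond being broken there? The optimised structure has 1.22 Å for H9-O7 and 1.32 Å for C9-H9 in the transition state. Set beside those stand a C9-H9 distance of 1.09 Å in the path's first minimum and an H9-O7 distance of 0.98 Å at the path's product end.

C9 is attached directly to the ring, and O7 directly to N8. What do the bonds next to the moving hydrogen look like in the three pictures? On the substrate side the calculation yields C2-C9 measuring 1.49 Å at the path's reactant end, a C2-C9 distance of 1.45 Å in the transition state and a C2-C9 distance of 1.39 Å at the path's product end. On the oxyl side it has an N8-O7 separation of 1.25 Å at the start of the path, an N8-O7 distance of 1.32 Å in the transition structure and an N8-O7 distance of 1.36 Å at the path's end.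

Now the practical questions: how high is the climb, and where does the step finish? For these energies, barriers are counted from the complex of both partners, in gas-phase free energy (298 K, 1 atm, low modes treated after Grimme). The source of both energies and geometries is a neural network potential named OrbMol v2. The potential was built to copy ωB97M-V with def2-TZVPD. Each electronic energy includes a correction from a small network trained on like steps at the potential's target DFT level. The climb comes out as a barrier of 19.1 kcal/mol. Read from left to right, this step carries a reaction energy of 6.3 kcal/mol between the minima at either end, with the products together as one complex. The barrier is counted from one arrangement and conformer of the partners, and a lower one may exist. The correction enters the electronic energy only, and the thermal terms are the potential's own.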